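The forecaster had before it the drawn structures of the two sides, the list of bonds that change, and the level and medium of the calculation. It had no energy, no distance and no bond order. The reactant is `[H]/[N:2]=[C:6](\N)C[C:4](N)([OH:8])[CH3:9]` and the product is `N[C:4](C[C:6](N)([NH2:2])[CH3:9])=[O:8]`. In the reactant C4 carries a hydroxyl group, an amino group and the methyl carbon C9, and one methylene group separates C4 from C6, which is doubly bonded to N2 and bears an amino group of its own. Between the two drawings C9-C4 breaks and C6-C9 forms, while O8-H8 breaks and N2-H8 forms. In the drawings C6-N2 drops to a single bond and C4-O8 rises to a double bond. The reacting atoms form a ring of six at the transition state.

The forecaster reasoned that the shift of the methyl group between two carbons would be the costly part of the step. It pictured a methyl carbon with five neighbours and weak partial bonds to both C4 and C6, a bridging role that it thought a hydrogen would fill with greater ease. The forecaster thought that the transfer of H8 from oxygen to nitrogen would be the easier event, and it expected this transfer to assist the methyl shift but not to remove its cost. On these grounds a high barrier was expected. The forecaster judged that the product would be only a little more stable than the reactant, so it expected no pull of the transition state toward either side. It therefore expected a central transition state. The new carbon-carbon bond was expected to be partly made to a like degree, and the proton was expected to be shared between O8 and N2.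

The geometry comes before the energies. The saddle point shows lengths of 2.21 Å for C9-C4 and 1.74 Å for O8-H8 and 2.51 Å for C6-C9 and 1.04 Å for N2-H8 at the transition state. For what follows, charges are IAO charges and bond orders are Wiberg bond orders in the IAO basis, at B3LYP-D3(BJ)/def2-SVP on the data set's geometries. For the two bonds to hydrogen the calculation gives a bond order of 0.12 for O8-H8 at the transition state and a bond order of 0.77 for N2-H8. For the two bonds of the methyl carbon it gives a bond order of 0.38 for C9-C4 and a bond order of 0.18 for C6-C9. On how far each bond to hydrogen has come: O8-H8 has made 88% of its change in bond order, and N2-H8 has made 85% of its change in bond order. On the methyl carbon: C9-C4 has made 62% of its change in bond order, and C6-C9 has made 18% of its change in bond order. Between these two pairs, N2-H8 is further along than C9-C4 at the transition state, and at the transition state, C9-C4 is further along than C6-C9. Over all four, the four forming and breaking bonds have made 63% of their change in bond order on average at the transition state. The two bonds that change only in order show a bond order of 1.38 for C6-N2 and a bond order of 1.48 for C4-O8. The methyl carbon bears a charge of -0.68 e on C9, and its two carbon partners bear a charge of 0.42 e on C4 and a charge of 0.35 e on C6.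

A word on conventions is needed for the energies: barriers are counted from the reactant as the data set optimised it on its own; unless something else is named they are given in electronic energy, in the gas phase, at B3LYP-D3/TZVP. Bond orders and charges are ours, at B3LYP-D3(BJ)/def2-SVP on the geometries of the RGD1 data set; the energies are that set's own, at B3LYP-D3/TZVP; the set assigned the saddle point to this reaction with a trained classifier, and it reports no path followed from it at a DFT level. The data set lists this step in the opposite direction: the side told here as the reactant is the one that it lists as the product, and the barrier told here is counted from the data set's own energies of the saddle point and of that side. The calculation gives a barrier of 53.5 kcal/mol in electronic energy at B3LYP-D3/TZVP in the gas phase (above the reactant as the data set optimised it on its own). Between the two sides it gives a reaction energy of -11.8 kcal/mol in electronic energy at B3LYP-D3/TZVP in the gas phase (between the molecules of the two sides, each as the data set optimised it on its own). At this level the calculation puts the product further below the reactant than was forecast. For the back reaction it gives a reverse barrier in electronic energy at B3LYP-D3/TZVP in the gas phase (above the product as the data set optimised it on its own) that comes to 65.2 kcal/mol.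

The verdicts can be taken item by item. On the barrier: the blind forecast of 58.0 kcal/mol for the barrier in electronic energy at B3LYP-D3/TZVP in the gas phase (above the reactant as the data set optimised it on its own) came out 4.5 kcal/mol too high. On the position of the saddle point: the blind forecast that the transition state would be central does not hold: the transition state is late. On the bond from oxygen to hydrogen: the blind forecast of 1.25 Å for O8-H8 at the transition state came out 0.49 Å too short. On the new carbon-carbon bond: the forecast of 2.15 Å for C6-C9 came out 0.36 Å too short.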